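I start from the drawing: `Br/[C:4]([CH3:8])=[CH:6]/[CH:1]=[O:2]>>Br[C:4](=[CH2:8])/[CH:6]=[CH:1]\[OH:2]`. I read the groups on the reacting atoms. C8 is a methyl carbon, and H8 is one of its three hydrogens. C8 hangs on C4, and C4 also carries the bromine. C4 is double-bonded to C6. C6 is joined to C1, and C1 is double-bonded to O2. The methyl group and the carbonyl group stand cis across C4-C6. I walk the chain: H8, C8, C4, C6, C1, O2. The hydrogen leaves one end of this chain and arrives at the other.

As drawn, from left to right, this step is a [1,5] sigmatropic shift of hydrogen from a methyl group, cis to the carbonyl group, to the oxygen of an enone or enal, giving a dienol.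

Now I write down the bonds. H8-O2 forms. H8-C8 breaks. C8-C4 rises to a double bond. C6-C1 rises to a double bond. C4-C6 drops to a single bond. C1-O2 drops to a single bond. The bond to the bromine stays as drawn. C4 keeps the bromine and ends up with a methylene end at C8.

That settles the structures. Now I want the height of the step. What do I mean by the barrier? From which point do I count it? What happens to the number when I change the level on the same geometries?

I fix my terms: here the level is ωB97M-V/def2-TZVP//B3LYP-D3(BJ)/def2-SVP in the gas phase, energies are told in electronic energy and a barrier is measured from the reactant at its lowest located minimum, save where something else is named. On those terms the calculation finds a barrier of 29.3 kcal/mol above the reactant at its lowest located minimum, in electronic energy at ωB97M-V/def2-TZVP//B3LYP-D3(BJ)/def2-SVP in the gas phase.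

Next comes the starting point. The path has a minimum of its own at the reactant end, and I count from there now. That count comes to a barrier of 29.3 kcal/mol above the minimum at the reactant end of the path, in electronic energy at ωB97M-V/def2-TZVP//B3LYP-D3(BJ)/def2-SVP in the gas phase.

Now the level of theory. Level after level on the same structures (the saddle point and the minima on both sides, from B3LYP-D3(BJ)/def2-SVP), the barrier in electronic energy above the reactant at its lowest located minimum in the gas phase reads 27.1 kcal/mol at B3LYP-D3(BJ)/def2-SVP, 31.6 kcal/mol at M06-2X/6-31G(d), 28.6 kcal/mol at M06-2X/def2-TZVP, 25.4 kcal/mol at PBE0-D3(BJ)/def2-SVP and 29.3 kcal/mol at ωB97M-V/def2-TZVP.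

I take each one against the level of the geometry. Going from B3LYP-D3(BJ)/def2-SVP to M06-2X/6-31G(d)//B3LYP-D3(BJ)/def2-SVP, in electronic energy in the gas phase, raises the barrier, counted from the reactant at its lowest located minimum, by 4.5 kcal/mol. Next, going from B3LYP-D3(BJ)/def2-SVP to M06-2X/def2-TZVP//B3LYP-D3(BJ)/def2-SVP, in electronic energy in the gas phase, raises the barrier, counted from the reactant at its lowest located minimum, by 1.5 kcal/mol. Then, going from B3LYP-D3(BJ)/def2-SVP to PBE0-D3(BJ)/def2-SVP//B3LYP-D3(BJ)/def2-SVP, in electronic energy in the gas phase, lowers the barrier, counted from the reactant at its lowest located minimum, by 1.7 kcal/mol.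

Where does the step lead? I arrive at the dienol `[CH2:8]=[C:4](Br)/[CH:6]=[CH:1]\[OH:2]`, with the former H8 now on O2.

The step has an 8.9 kcal/mol reaction energy between the minima at the two ends of the path, in electronic energy at ωB97M-V/def2-TZVP//B3LYP-D3(BJ)/def2-SVP in the gas phase.

It shows an 11.0 kcal/mol reaction energy between the minima at the two ends of the path, in electronic energy at B3LYP-D3(BJ)/def2-SVP in the gas phase.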